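In the step `[cH:5]1[cH:8][cH:11][n:1][n:10][cH:4]1.CS[C:9](C)=[CH2:2]>>CS[C@@:9]1(C)[C@@H:4]2[CH:5]=[CH:8][C@@H:11]([N:1]=[N:10]2)[CH2:2]1`, the bonds to be made are C11-C2 and C4-C9, and the drawing marks no bond as broken outright. C11 and C4 are the two ring carbons that stand next to the nitrogens of `c1ccnnc1`. C2 is the methylene end of `[CH2:2]=[C:9](C)SC`, and C9 is the carbon that carries the methyl and methylthio groups.

What else has to happen on the way to `CS[C@:9]1(C)[CH2:2][C@H:11]2[CH:8]=[CH:5][C@@H:4]1[N:10]=[N:1]2`? C2-C9 drops to a single bond, N1-N10 rises to a double bond, and C5-C8 rises to a double bond. The six-membered ring stays closed, and C2 and C9 then bridge C11 and C4. As drawn, from left to right, this step is a Diels-Alder reaction of an azine with an alkene or allene.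

Where do the structures of this path come from? The saddle point and the minima on both sides were optimised at B3LYP-D3(BJ)/def2-SVP in the gas phase, and each other level named here is a single point on those geometries.

How high is the saddle point, and where does the product lie? For the energies, unless something else is named, an energy here is an electronic energy at B3LYP-D3(BJ)/def2-SVP in the gas phase and a barrier is counted from the separated molecules. The calculation finds a barrier of 25.4 kcal/mol above the separated molecules, in electronic energy at B3LYP-D3(BJ)/def2-SVP in the gas phase. The product side of the step comes out with a reaction energy that comes to -4.2 kcal/mol between the separate, relaxed molecules of the two sides, in electronic energy at B3LYP-D3(BJ)/def2-SVP in the gas phase.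

What do these two quantities come to when the functional is kept and the basis set is exchanged? Single points on those geometries give a barrier of 25.3 kcal/mol above the separated molecules, in electronic energy at B3LYP-D3(BJ)/6-31G(d)//B3LYP-D3(BJ)/def2-SVP in the gas phase. For the product side they give a reaction energy that comes to -5.1 kcal/mol between the separate, relaxed molecules of the two sides, in electronic energy at B3LYP-D3(BJ)/6-31G(d)//B3LYP-D3(BJ)/def2-SVP in the gas phase. From B3LYP-D3(BJ)/def2-SVP to B3LYP-D3(BJ)/6-31G(d)//B3LYP-D3(BJ)/def2-SVP the barrier, counted from the separated molecules, moves by 0.1 kcal/mol: the two values count as about the same; both barriers are in electronic energy in the gas phase.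

What happens when functional and basis set are both exchanged? The next level has a barrier of 25.4 kcal/mol above the separated molecules, in electronic energy at PBE0-D3(BJ)/def2-TZVP//B3LYP-D3(BJ)/def2-SVP in the gas phase. Its figure for the product side is a reaction energy that comes to -8.2 kcal/mol between the separate, relaxed molecules of the two sides, in electronic energy at PBE0-D3(BJ)/def2-TZVP//B3LYP-D3(BJ)/def2-SVP in the gas phase. From B3LYP-D3(BJ)/def2-SVP to PBE0-D3(BJ)/def2-TZVP//B3LYP-D3(BJ)/def2-SVP the barrier, counted from the separated molecules, moves by 0.0 kcal/mol: the two values count as about the same; both barriers are in electronic energy in the gas phase.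

One question remains: what does a third functional give, with the basis set of the optimisation kept? The saddle point then stands at a barrier of 28.6 kcal/mol above the separated molecules, in electronic energy at ωB97X-D/def2-SVP//B3LYP-D3(BJ)/def2-SVP in the gas phase. The product side stands at a reaction energy that comes to -9.5 kcal/mol between the separate, relaxed molecules of the two sides, in electronic energy at ωB97X-D/def2-SVP//B3LYP-D3(BJ)/def2-SVP in the gas phase. From B3LYP-D3(BJ)/def2-SVP to ωB97X-D/def2-SVP//B3LYP-D3(BJ)/def2-SVP the barrier, counted from the separated molecules, rises by 3.2 kcal/mol; both barriers are in electronic energy in the gas phase.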